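`C=C[N:9]=[N+:1]=[N-:7].FC(F)(F)C[C:6]#[CH:2]>>C=C[n:9]1[n:1][n:7][cH:2][c:6]1CC(F)(F)F`

`C=C[N:9]=[N+:1]=[N-:7].CCOC[C:6]#[CH:2]>>C=C[n:9]1[n:1][n:7][cH:2][c:6]1COCC`

Each of the two reactions drawn here, read from left to right, is a 1,3-dipolar cycloaddition of an azide to an alkyne.

The single change between the two structures lies on the alkyne: the trifluoromethyl member carries a trifluoromethyl group where the ethoxy member carries an ethoxy group. The azide is the same molecule in both members, a chain of three nitrogen atoms, N9, N1 and N7, with a vinyl group on N9; N1 bears the formal positive charge and N7 the formal negative charge. Each alkyne is terminal: C2 bears a hydrogen atom, and C6 bears a methylene carbon. That methylene carbon carries the changed group, so the group stands one atom away from C6, an atom that gains a bond. Two bonds form in each reaction, N9-C6 and N7-C2, and none breaks as drawn. These bonds join the ends of the azide chain to the two alkyne carbons. Each product is a triazole, a five-membered ring of three nitrogen atoms and two carbon atoms. Its ring runs N9, N1, N7, C2, C6 and back to N9. The vinyl group stays on N9, the hydrogen atom on C2, and the methylene carbon with the changed group on C6, so the two substituents stand on neighbouring ring atoms.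

Gaps of 1.0 kcal/mol or less are left uncalled; one set of geometries, from B3LYP-D3(BJ)/def2-SVP, serves both kinds of energy, and the harmonic frequencies come from there too; both members' barriers are counted from the separated molecules; the numbers compared are barriers at B3LYP-D3(BJ)/def2-SVP in the gas phase; a free energy here means 298.15 K and an ideal gas at 1 atm for every molecule; at the saddle point the two molecules move as one: of two molecules' translation and rotation only one molecule's is left, and the free energy counts that loss where the electronic energy does not.

The trifluoromethyl member's barrier stands at 13.9 kcal/mol and the ethoxy member's at 10.0 kcal/mol in electronic energy, a gap of 3.9 kcal/mol with the ethoxy member as the lower.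

In free energy the barrier is 25.7 kcal/mol for the trifluoromethyl member and 22.9 kcal/mol for the ethoxy member; the gap is 2.8 kcal/mol, and the lower barrier is the ethoxy member's.

Going from electronic energy to free energy, the barrier of the trifluoromethyl member moves by +11.8 kcal/mol, that of the ethoxy member by +12.9 kcal/mol; the gap, the ethoxy member's barrier less the trifluoromethyl member's, goes from -3.9 kcal/mol to -2.8 kcal/mol: a move of 1.1 kcal/mol.

Across 420 counted pairs of 327 reactions in this class, a barrier's move has a median size of 12.5 kcal/mol, a gap's move one of 0.5 kcal/mol, and eight of ten gaps move by no more than 1.0 kcal/mol; where the gap is called in electronic energy, in 226 pairs, the order holds in free energy in 165, turns in 3 and is too close to call in 58; this pair is among those counted.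

Should a further pair of this class come up, the gap in free energy is estimated as the gap in electronic energy, plus or minus 1.0 kcal/mol in eight cases of ten; a single barrier is another matter: its median move, 12.5 kcal/mol, is at least twice the gap's, 0.5 kcal/mol; how true the harmonic treatment is lies outside these numbers.

Here the gap moves by 1.1 kcal/mol and so lies beyond the 1.0 kcal/mol that eight of ten keep; and the order stands: the lower barrier is the ethoxy member's in electronic energy and in free energy.

How often such an estimate holds was counted on some computed cases of the class; for further cases it may hold less often.

With the geometries unchanged, a better level, ωB97M-V/def2-TZVP, gives electronic barriers of 20.2 kcal/mol for the trifluoromethyl member and 17.4 kcal/mol for the ethoxy member.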